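Problem. The five-membered ring `COC1(O)NOC(=O)O1` opens to the chain `COC(=O)ONC(=O)O` in a single step, `C[O:4][C:6]1(O)NO[C:9](=O)[O:1]1>>C[O:4][C:9](=O)ON[C:6](O)=[O:1]`. How high is the barrier of this step, and what are the distances C9-O4, C9-O1 and C6-O4 at the transition state? As to the convention, energies are given in electronic energy at B3LYP-D3/TZVP in the gas phase, unless something else is named, and a barrier is counted from the reactant as the data set optimised it on its own. The energies are the RGD1 data set's own, at B3LYP-D3/TZVP; the set assigned the saddle point to this reaction with a trained classifier and reports no path followed from it at a DFT level; bond orders and charges are ours, at B3LYP-D3(BJ)/def2-SVP on the data set's geometries.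

Solution. The drawn structures settle which bonds are involved. In the reactant, C6 is a ring carbon with four heteroatom neighbours: the methoxy oxygen O4, a hydroxyl oxygen, the ring nitrogen and the ring oxygen O1. The ring oxygen O1 joins C6 to the carbonyl carbon C9. In the product, O4 with its methyl group sits on C9, and O1 is a carbonyl oxygen on C6. Three bonds therefore differ between the two pictures. C9-O4 forms. C9-O1 breaks, which opens the ring. C6-O4 breaks. The bond C6-O1 rises to a double bond. The atoms O4, C6, O1 and C9 make up a ring of four atoms at the saddle point, so the methoxy oxygen has to bridge both carbons there.

The next question is the height of the barrier. The forecaster reasoned that the reactant sits high in energy and that opening it to two carbonyl groups should release energy. It reasoned further that the lone pairs of the hydroxyl oxygen and the nitrogen on C6 should help to expel the methoxy group. The forecaster held that both effects would ease the step, but that the tight four-centre geometry would still keep the cost up. For the energy balance the calculation gives a reaction energy of -17.3 kcal/mol in electronic energy at B3LYP-D3/TZVP in the gas phase (between the molecules of the two sides, each as the data set optimised it on its own). For the climb it gives a barrier of 54.5 kcal/mol in electronic energy at B3LYP-D3/TZVP in the gas phase (above the reactant as the data set optimised it on its own). On the height: the blind forecast of 33.0 kcal/mol for the barrier in electronic energy at B3LYP-D3/TZVP in the gas phase (above the reactant as the data set optimised it on its own) came out 21.5 kcal/mol too low. For the back reaction the calculation gives a reverse barrier of 71.7 kcal/mol in electronic energy at B3LYP-D3/TZVP in the gas phase (above the product as the data set optimised it on its own).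

The remaining question is the geometry of the four-membered ring. The forecaster expected the transferring oxygen to lie roughly between the two carbons, with the bond to C6 already stretched considerably. It reasoned that the expulsion from C6 is assisted while the bond to C9 would still be developing, so the forming bond should be somewhat longer than the breaking one. The calculated saddle point shows 1.75 Å for C9-O4 and 1.89 Å for C9-O1 and 1.65 Å for C6-O4 at the transition state. On the forming bond: the forecast of 2.00 Å for C9-O4 came out 0.25 Å too long. On the breaking bond to the methoxy oxygen: the forecast of 1.90 Å for C6-O4 came out 0.25 Å too long. For the ring-opening bond, C9-O1 at the transition state, 1.89 Å, is longer than C6-O4, 1.65 Å.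

How far each bond has changed is read from bond orders; the bond orders are of Wiberg's kind, in the IAO basis and the charges are IAO charges, at B3LYP-D3(BJ)/def2-SVP on the data set's geometries. The methoxy oxygen is held on both sides, by C9-O4 with a bond order of 0.46 at the transition state and C6-O4 with a bond order of 0.55. The ring bond appears as C9-O1 with a bond order of 0.35, and its neighbour as C6-O1 with a bond order of 1.27. In shares of the change, C9-O4 has made 42% of its change in bond order, C9-O1 has made 66% of its change in bond order, and C6-O4 has made 45% of its change in bond order. On the position of the saddle point: the transition state is central.

The answer: a barrier of 54.5 kcal/mol in electronic energy at B3LYP-D3/TZVP in the gas phase (above the reactant as the data set optimised it on its own); C9-O4 at 1.75 Å and C9-O1 at 1.89 Å and C6-O4 at 1.65 Å at the transition state.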